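In `N#CC[C@H:5]1[CH:8]=[CH:9][CH2:4][S:7]1(=O)=O>>N#CC/[CH:5]=[CH:8]\[CH:9]=[CH2:4].O=[S:7]=O`, C5-S7 and C4-S7 break, C5-C8 and C9-C4 each rise to a double bond, and C8-C9 drops to a single bond.

As drawn, from left to right, this step is a cheletropic loss of sulfur dioxide from a 3-sulfolene to a diene.

What is the reactant? `N#CC[C@H:5]1[CH:8]=[CH:9][CH2:4][S:7]1(=O)=O` is a five-membered ring of four carbons and one sulfur. Read round the ring, S7 is joined to C5, C5 to C8, C8 to C9, C9 to C4, and C4 back to S7. The one double bond between ring carbons is C8-C9. S7 also carries two oxygens, each drawn with a double bond.

What sits on the reacting atoms? C5 bears one hydrogen and a side chain, a methylene group that carries the cyano group. It is the one stereocentre of the drawn reactant. C4 is a plain methylene with two hydrogens and no side chain. The two sulfur-bound carbons of the ring therefore differ as drawn: C5 is substituted and C4 is not. C8 and C9 bear one hydrogen each and no other group.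

What comes out at the other end? Two molecules do. One is the diene `[CH2:4]=[CH:9]/[CH:8]=[CH:5]\CC#N`, whose chain of four carbons runs C5, C8, C9, C4. C4 is now its terminal methylene, and C5 keeps the side chain with the cyano group, which comes through the step unchanged. The double bond C5-C8 is drawn cis, with the side chain and C9 on the same side of it. The stereocentre at C5 is gone from the drawing. The other molecule is sulfur dioxide, `O=[S:7]=O`, which is S7 with the two oxygens it carried in the ring.

Does any pair of atoms become bonded that was unbonded in the reactant? None does. Every carbon-carbon link of the diene is already present in the ring, and what changes there is the order of the bond. The two oxygens stay on S7 throughout. All five changes at the reacting atoms belong to this one step as drawn.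

Counted from the minimum at the reactant end of the path, the energies are electronic, at B3LYP-D3(BJ)/def2-SVP in the gas phase; how far a bond has come is measured by the share made of its change in Wiberg bond order from end to end of the path. 25.0 kcal/mol up to the saddle point, +3.8 kcal/mol from end to end of the path. At the saddle point C5-S7 measures 2.33 Å (bond order 0.33) and C4-S7 measures 2.39 Å (bond order 0.31). There the two breaking bonds have come 58% of their way on the mean; in its class, 408 steps computed alike, the median is 54% and eight of ten lie between 50% and 58%: this step lies at the upper edge of that span, within a point of its end. Halved at the median of their reaction energies, +1.1 kcal/mol, these steps show a median of 54% at the saddle points of the half with the lower reaction energies and of 55% in the other half: within a point of each other: in this class the two halves do not part; this step is of the half with the higher reaction energies. Over 87 classes computed alike the classes' saddle points lie at a median of 27% in the most downhill third of the classes, by their median reaction energies (-107.9 kcal/mol to -31.5 kcal/mol), of 39% in the middle third and of 51% in the third at the uphill end (-9.5 kcal/mol to +39.7 kcal/mol); this step's class, at +1.1 kcal/mol, stands in the last third; for related steps textbooks know this direction, the more downhill the earlier the saddle point, as the Hammond postulate. Eight of ten or more of the steps of this step's class keep within 4 points of its median; allow for as much on a next step of the class. B3LYP-D3(BJ)/def2-SVP puts this step's barrier too low: on the same geometries ωB97M-V/def2-TZVP gives 40.0 kcal/mol. For steps of this kind ωB97M-V/def2-TZVP puts the reaction energy about 13 kcal/mol higher than B3LYP-D3(BJ)/def2-SVP does, which would make it about +17 kcal/mol for this step. At ωB97M-V/def2-TZVP the median reaction energy for this step's class would be about +14 kcal/mol in place of +1.1 kcal/mol.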